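`CS[CH:6]=[C:8]=O.CC(C)[CH:5]=[O:4]>>CS[C@@H:6]1[C:8](=O)[O:4][C@H:5]1C(C)C`

`O=[C:8]=[CH:6]F.CC(C)[CH:5]=[O:4]>>CC(C)[C@H:5]1[C@H:6](F)[C:8](=O)[O:4]1`

Read from left to right, both reactions drawn here are of one class: each is a [2+2] cycloaddition of a ketene with a carbonyl compound to a beta-lactone.

The partner stays the same in both reactions: one aldehyde, with C5 as its carbonyl carbon, O4 as its carbonyl oxygen and an isopropyl group on C5. The other molecule in the methylthio member and in the fluoro member is a ketene, with C8 as the central carbon, which carries the ketene oxygen, and C6 as the end carbon, which carries one hydrogen and one other group. The bond changes read alike in both members. C6-C5 forms, joining the ketene end carbon to the aldehyde carbon, and C8-O4 forms, joining the central ketene carbon to the aldehyde oxygen. C6-C8 drops to a single bond, and C5-O4 drops to a single bond; neither of these two breaks. The one change between the members is the group on C6: a methylthio group, bound through sulfur, in the methylthio member, and a fluorine atom in the fluoro member. That group stands directly on a reacting atom, one that gains the new bond C6-C5. Each product is a beta-lactone with a ring of four atoms. Its ring runs C5, C6, C8, O4, with the oxygen on C8 now a carbonyl oxygen, the isopropyl group on C5 and the changed group on C6.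

No lower barrier is named where the two lie within 1.0 kcal/mol; all barriers here are electronic energies from one level, B3LYP-D3(BJ)/def2-SVP; the two barriers have one kind of zero: the separated molecules; each structure is the one optimised in the gas phase, and the solvent model is laid on it by a single point.

In the gas phase, the methylthio member has a barrier of 15.0 kcal/mol and the fluoro member one of 8.0 kcal/mol; the gap is 7.0 kcal/mol, and the lower barrier is the fluoro member's.

In a conductor-like polarizable continuum model of toluene the barrier is 14.6 kcal/mol for the methylthio member and 7.9 kcal/mol for the fluoro member: the fluoro member has the lower one, by 6.7 kcal/mol.

Going from the gas phase to the conductor-like model of toluene, the barrier of the methylthio member moves by -0.4 kcal/mol, that of the fluoro member by -0.1 kcal/mol; the gap between the two, counted as the fluoro member's barrier less the methylthio member's, changes from -7.0 kcal/mol to -6.7 kcal/mol, by 0.3 kcal/mol.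

With 458 pairs of 356 reactions of this class counted, by size, the median move is 0.5 kcal/mol for a barrier and 0.3 kcal/mol for a gap, and eight gaps of ten move by 0.7 kcal/mol or less; where the gap is called in the gas phase, in 335 pairs, the order holds in the conductor-like model of toluene in 318, turns in none and is too close to call in 17; this pair is among those counted.

Turning to a further pair of the class, carry the gap over from the gas phase to the conductor-like model of toluene unchanged and allow 0.7 kcal/mol, which covers eight cases of ten; the barriers themselves move somewhat further: 0.5 kcal/mol in the median against 0.3 kcal/mol, less than twice as far; these numbers are on the change of medium alone, not on how true the continuum model is.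

With 0.3 kcal/mol, the move of this pair's gap lies within the 0.7 kcal/mol that eight of ten keep; the fluoro member has the lower barrier in the gas phase and in the conductor-like model of toluene alike: the order holds.

How often such an estimate holds was counted on some computed cases of the class; for further cases it may hold less often.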